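`COC(OC)[CH2:4][OH:6].C1C[C:2](=[O:5])C1>>COC(OC)[CH:4]=[O:6].C1C[CH:2]([OH:5])C1`

`FC(F)[CH2:4][OH:6].C1C[C:2](=[O:5])C1>>FC(F)[CH:4]=[O:6].C1C[CH:2]([OH:5])C1`

The two reactions drawn here belong to one class: read from left to right, each is an uncatalysed transfer of two hydrogens from an alcohol to a carbonyl group.

Both reactions use the same ketone, cyclobutanone, a four-membered carbon ring with one carbonyl group. The ring carbon of that carbonyl is C2 and its oxygen is O5. The other molecule in each flask drawing is a primary alcohol: C4 is the carbon carrying the hydroxyl group, O6 is the hydroxyl oxygen, H6 is the hydrogen on O6, and H4 is a hydrogen on C4. The bond changes are the same in both reactions. H4-C4 breaks and H4-C2 forms. O6-H6 breaks and H6-O5 forms. C4-O6 rises to a double bond, and C2-O5 drops to a single bond. The one change between the reactions is the group on C4, the atom whose bond to H4 breaks. In the dimethoxymethyl member that group is a single carbon carrying two methoxy groups, and the alcohol is dimethoxyethanol. In the difluoromethyl member it is a single carbon carrying two fluorines, and the alcohol is difluoroethanol. The ketone ends up as cyclobutanol in both. The alcohol ends up as an aldehyde with C4 as its carbonyl carbon: dimethoxyacetaldehyde in the dimethoxymethyl member, difluoroacetaldehyde in the difluoromethyl member.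

The barriers are given in electronic energy, in the gas phase; two barriers that lie 1.0 kcal/mol or less apart count as too close to call; both members' barriers are counted from the separated molecules; no structure is optimised anew for either level: the geometries are those of B3LYP-D3(BJ)/def2-SVP.

At B3LYP-D3(BJ)/def2-SVP one finds a barrier of 24.2 kcal/mol for the dimethoxymethyl member and of 24.8 kcal/mol for the difluoromethyl member: 0.6 kcal/mol apart, and so too close to call.

The barriers at ωB97M-V/def2-TZVP are 32.8 kcal/mol for the dimethoxymethyl member and 34.6 kcal/mol for the difluoromethyl member, a gap of 1.8 kcal/mol with the dimethoxymethyl member as the lower.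

With the change of level the dimethoxymethyl member's barrier moves by +8.6 kcal/mol and the difluoromethyl member's by +9.8 kcal/mol; the gap between the two, counted as the difluoromethyl member's barrier less the dimethoxymethyl member's, changes from +0.6 kcal/mol to +1.8 kcal/mol, by 1.2 kcal/mol.

Over 250 counted pairs, made of 226 reactions of this class, barriers move by 9.1 kcal/mol in the median, gaps by 0.4 kcal/mol, each taken without its sign; in eight of ten pairs the gap moves by 0.8 kcal/mol at most; 136 of the pairs have a gap that is called at B3LYP-D3(BJ)/def2-SVP: at ωB97M-V/def2-TZVP the order is kept in 101 of these, turned round in none and too close to call in 35; this pair is one of those counted.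

As for a further pair of this class, the gap at ωB97M-V/def2-TZVP is estimated as the gap at B3LYP-D3(BJ)/def2-SVP, plus or minus 0.8 kcal/mol in eight cases of ten; against a gap's 0.4 kcal/mol, a barrier's own median move is 9.1 kcal/mol: twice as much or more; these numbers leave aside how near either level comes to the truth.

With 1.2 kcal/mol, the move of this pair's gap lies beyond the allowance of 0.8 kcal/mol; at B3LYP-D3(BJ)/def2-SVP the two are too close to call; at ωB97M-V/def2-TZVP the dimethoxymethyl member has the lower barrier.

How often such an estimate holds was counted on some computed cases of the class; for further cases it may hold less often.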